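`[CH2:2]=[N+:6]=[N-:7].C[C:4]([N+](=O)[O-])=[CH2:9]>>C[C@@:4]1([N+](=O)[O-])[CH2:2][N:6]=[N:7][CH2:9]1`

`[CH2:2]=[N+:6]=[N-:7].CC(C)[C:4](C)=[CH2:9]>>CC(C)[C@:4]1(C)[CH2:2][N:6]=[N:7][CH2:9]1`

Each of the two reactions drawn here, read from left to right, is a 1,3-dipolar cycloaddition of a diazo compound to an alkene.

The same molecule adds in both reactions: diazomethane, with its methylene carbon C2 double-bonded to N6, and N6 double-bonded to the end nitrogen N7. As drawn, N6 carries the plus charge and N7 the minus charge. The alkene is also the same except for one group: a terminal methylene carbon C9 is double-bonded to C4, and C4 carries a methyl group. In both reactions, two bonds form, C2-C4 and N7-C9. C2-N6 drops to a single bond, and C4-C9 drops to a single bond. No bond breaks as drawn. The one group that changes is the other substituent on C4: a nitro group in the nitro member, an isopropyl group in the isopropyl member. It sits directly on an atom that gains a bond. Each product has a five-membered ring of C4, C2, N6, N7 and C9, with a double bond between N6 and N7; C4 keeps its methyl group and the changed group.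

The energies at both levels rest on the geometries optimised at B3LYP-D3(BJ)/def2-SVP; either member's barrier starts from the separated molecules; the kind of energy and the medium stay the same throughout: electronic energy, in the gas phase; at 1.0 kcal/mol or less a gap counts as too close to call.

At M06-2X/def2-TZVP the barrier is 13.8 kcal/mol for the nitro member and 20.5 kcal/mol for the isopropyl member, a gap of 6.7 kcal/mol with the nitro member as the lower.

For the nitro member the barrier at ωB97M-V/def2-TZVP is 13.1 kcal/mol, for the isopropyl member it is 19.4 kcal/mol: the two lie 6.3 kcal/mol apart, and the nitro member has the lower barrier.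

The nitro member's barrier moves by -0.7 kcal/mol from M06-2X/def2-TZVP to ωB97M-V/def2-TZVP, the isopropyl member's by -1.1 kcal/mol; with its sign, as the isopropyl member's barrier less the nitro member's, the gap reads +6.7 kcal/mol and then +6.3 kcal/mol: a move of 0.4 kcal/mol.

Among 131 counted pairs that 148 reactions of the class form, the sizes of the moves have these medians: 1.2 kcal/mol for a barrier, 0.3 kcal/mol for a gap; for eight of ten gaps the move is 0.6 kcal/mol or less; the order that is called at M06-2X/def2-TZVP, in 109 pairs, stands at ωB97M-V/def2-TZVP in 108, is turned round in none and is too close to call in 1; the count holds this pair too.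

As for a further pair of this class, what the gap is at M06-2X/def2-TZVP serves as the estimate at ωB97M-V/def2-TZVP, and 0.6 kcal/mol is what eight of ten keep within; the barriers themselves move at least twice as far: 1.2 kcal/mol in the median against 0.3 kcal/mol; these numbers are on the change of level alone, not on how true either level is.

The gap of this pair moves by 0.4 kcal/mol, which lies within the 0.6 kcal/mol of eight in ten; the pair's order holds: the nitro member has the lower barrier at M06-2X/def2-TZVP and at ωB97M-V/def2-TZVP.

How often such an estimate holds was counted on some computed cases of the class; for further cases it may hold less often.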